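`C[C:2]1=[N:7][C:1](=O)[C:8](C)=N1`

You have a methyl group on C2, a second methyl group on C8, a carbonyl oxygen on C1, and C1 standing between N7 and C8 in this step: `C[C:2]1=[N:7][C:1](=O)[C:8](C)=N1>>C[C:2]1([N:7]=[C:1]=O)N=[C:8]1C`. Its class: steps of two public data sets, computed anew, in which bonds between the same elements form, break and change their order in the same pattern.

What is the reactant? It is a ring of five atoms: C2, N7, C1, C8 and one unlabelled nitrogen. That nitrogen carries no group of its own and links C2 with C8, by a single bond to C2 and a double bond to C8. C2 has its double bond to N7, and N7 has a single bond to C1. The ring therefore holds two carbon-nitrogen double bonds and one carbonyl group, and C1 and C8 are directly joined. The hydrogens you find are all in the two methyl groups, and C1 and N7 carry none.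

Which bonds change? C1-C8 breaks and C2-C8 forms. C1-N7 rises to a double bond, and C2-N7 drops to a single bond. How many atoms are involved? Four: C2, N7, C1 and C8. At the saddle point these reacting atoms form a ring of four atoms.

What is new in the product? You now have a ring of three atoms, made of C2, C8 and the unlabelled nitrogen, and an isocyanate group running from N7 through C1 to the oxygen. C2 bears its methyl group and that isocyanate group, and it has four single bonds. C8 bears its methyl group and a double bond to the ring nitrogen.

Barriers from the minimum at the reactant end of the path, in electronic energy, in the gas phase, on geometries optimised at B3LYP-D3(BJ)/def2-SVP. This step's barrier is 69.1 kcal/mol at M06-2X/def2-TZVP and 69.8 kcal/mol at ωB97M-V/def2-TZVP: it moves by +0.7 kcal/mol. That move has a median of +0.7 kcal/mol in its class (135 steps computed alike) and runs from -1.7 kcal/mol to +2.5 kcal/mol in eight of ten: this step lies inside that span. The barrier at M06-2X/def2-TZVP with the class's median added came within 2.4 kcal/mol of the barrier at ωB97M-V/def2-TZVP in eight of ten or more of these steps: allow for as much on a next step of the class. For this step too the sum came within the allowance: 69.8 kcal/mol, 0.0 kcal/mol from its barrier at ωB97M-V/def2-TZVP; without the median added the miss is 0.7 kcal/mol; this step is one of the 135 steps counted.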